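Let us begin with what you can read off the drawing. The reaction as drawn is `CO[Si:7]OC.Cc1ccc([SiH3:4])cc1>>CO[SiH:7](OC)[SiH2:4]c1ccc(C)cc1`. On the left you have two molecules. In one, Si7 carries two methoxy groups and nothing else, so it has two neighbours, both of them oxygen atoms. In the other, Si4 carries a six-membered carbon ring and three hydrogens, one of which is H4. The ring also bears a methyl group, para to Si4. On the right, Si7 still holds both methoxy groups, and it now also holds Si4 and the former H4. Si4 keeps its ring and its other two hydrogens.

The step drawn here, read from left to right, is an insertion of a silylene into the Si-H bond of a hydrosilane.

What has to change? Count it with me. Si7-Si4 forms. Si7-H4 forms. Si4-H4 breaks. That makes two bonds formed and one broken. Si7 goes from two neighbours to four, while Si4 has four neighbours on both sides and swaps H4 for Si7. The methoxy groups and the ring stand as drawn on both sides. Several questions stay open, and each comes up as we walk along the path from left to right.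

First, the terms we walk in: here the level is B3LYP-D3(BJ)/def2-SVP in the gas phase, energies are told in electronic energy and a barrier is measured from the complex of the two partners, save where something else is named. Also, by bond order is meant the Wiberg bond order in the IAO basis, by charge the IAO charge. Along the path the bonds change in one stage.

Now put your eye on the three bonds around Si7 and Si4, namely Si7-Si4, Si7-H4 and Si4-H4. At 2% of the stretch of the path in which the bonds change, the electronic energy at B3LYP-D3(BJ)/def2-SVP in the gas phase is 7.6 kcal/mol above the complex of the two partners, with Si7-Si4 at 3.23 Å (bond order 0.07), Si7-H4 at 2.62 Å (0.04), Si4-H4 at 1.49 Å (0.92).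

Where does the transition state lie? The transition state comes at 70% of the stretch of the path in which the bonds change.

What do Si7-Si4, Si7-H4 and Si4-H4 look like at that spot? At 70% of the stretch of the path in which the bonds change, the electronic energy at B3LYP-D3(BJ)/def2-SVP in the gas phase is 33.3 kcal/mol above the complex of the two partners, with Si7-Si4 at 2.41 Å (bond order 0.66), Si7-H4 at 1.83 Å (0.46), Si4-H4 at 1.70 Å (0.41).

How high is it, then? The calculation gives a barrier of 33.3 kcal/mol at B3LYP-D3(BJ)/def2-SVP in the gas phase, in electronic energy, above the complex of the two partners. Beside that figure stands a barrier of 29.8 kcal/mol at ωB97M-V/def2-TZVP//B3LYP-D3(BJ)/def2-SVP in the gas phase, in electronic energy, above the complex of the two partners.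

Is that transition state early or late? Early or late is judged here by the bond orders: on average the three forming and breaking bonds have come 62% of their way at the transition state (early under 40%, late over 60%), which makes it late; the place on the way, in per cent of the stretch, is a second measure.

Which of the two new bonds has come further at that spot? At the transition state, Si7-Si4 is further along than Si7-H4.

Now look once again at H4 and its two bonds, Si7-H4 and Si4-H4. At 98% of the stretch of the path in which the bonds change, the electronic energy at B3LYP-D3(BJ)/def2-SVP in the gas phase is 17.8 kcal/mol above the complex of the two partners, with Si7-Si4 at 2.31 Å (bond order 0.92), Si7-H4 at 1.55 Å (0.75), Si4-H4 at 2.22 Å (0.07).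

The point at 98% of that stretch is not the path's end: its energy stands 34.7 kcal/mol above the minimum at the product end of the path. For the step as a whole you have a -16.9 kcal/mol reaction energy at B3LYP-D3(BJ)/def2-SVP in the gas phase, in electronic energy, between the minima at the two ends of the path.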